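In `C[S@@:9]([CH2:7][CH:6]=[CH2:3])=[N:8]C=O>>C[S:9][N:8](C=O)[CH2:3][CH:6]=[CH2:7]` the bond to be made is C3-N8 and the bond to be broken is C7-S9. The step drawn here, read from left to right, is a [2,3] rearrangement of an allyl sulfilimine to an N-allyl sulfenamide. In the reactant, sulfur S9 carries a methyl group and the methylene carbon C7 of the allyl chain, and a double bond joins it to N8, which bears a formyl group. The drawing gives S9 a defined configuration. The allyl chain runs from C7 through C6 to the terminal methylene carbon C3. C3-C6 drops to a single bond, and C6-C7 rises to a double bond. C7 is the terminal alkene carbon of the product. There, N8 carries three groups: the formyl group, the allyl chain through C3, and S9, which bears the methyl group and a single bond to nitrogen. As its zero a barrier has the reactant at its lowest located minimum; the structures are the gas-phase ones throughout, and a solvent model is laid on them in single-point calculations; barriers are told in electronic energy, at B3LYP-D3(BJ)/def2-SVP. For this step a barrier of 17.3 kcal/mol in a conductor-like polarizable continuum model of acetonitrile stands beside one of 16.5 kcal/mol in the SMD (solvation model based on density) continuum model of acetonitrile, and the shift is -0.8 kcal/mol. Among the steps counted for the class, 43 in all, the shifts centre on a median of -0.7 kcal/mol, with eight of ten inside -0.8 kcal/mol to -0.4 kcal/mol; this step is one of the counted; it lies at the lower edge of that span. If a further step of this class is in question, take 0.7 kcal/mol off the value in the conductor-like model of acetonitrile, and the result estimates that step's barrier in the SMD model of acetonitrile; the margin that goes with the estimate is 0.3 kcal/mol (so far does the span reach from its median); that margin is on the change of model alone. On the present step 17.3 kcal/mol less 0.7 kcal/mol comes out at 16.6 kcal/mol; the calculation in the SMD model of acetonitrile gives 16.5 kcal/mol; the gap, 0.1 kcal/mol, lies inside the margin; without the 0.7 kcal/mol of the rule the gap is 0.8 kcal/mol. On the same geometries the more reliable ωB97M-V/def2-TZVP puts this step's gas-phase barrier 9.7 kcal/mol higher than B3LYP-D3(BJ)/def2-SVP does.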